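`c1ccc([N+:1](=[CH2:8])[O-:3])cc1.C/[CH:2]=[CH:4]\C=O`

The nitrogen N1 carries a phenyl ring, and its other two neighbours are O3 and the methylene end C8. On the alkene, C2 carries a methyl group and C4 carries the formyl group. The reaction as drawn is `c1ccc([N+:1](=[CH2:8])[O-:3])cc1.C/[CH:2]=[CH:4]\C=O>>C[C@@H:2]1[O:3][N:1](c2ccccc2)[CH2:8][C@@H:4]1C=O`.

As drawn, from left to right, this step is a 1,3-dipolar cycloaddition of a nitrone to an alkene.

The drawing tells me what has to happen. C8-C4 is a new bond, joining the methylene end to the carbon with the formyl group. O3-C2 is the other new bond, joining the oxygen to the carbon with the methyl group. C8-N1 drops to a single bond, and C4-C2 drops to a single bond. The product has a ring of five atoms: O3, N1, C8, C4 and C2, with the phenyl ring still on N1 and the formyl group still on C4.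

The transition state here is endo, with the formyl C=O s-trans to the reacting C4-C2 double bond, and its reacting atoms form a ring of five atoms. This saddle point and the minima on both sides were optimised at B3LYP-D3(BJ)/def2-SVP, and each other level is a single point on those geometries. As someone who makes molecules, I want a plain answer to a few questions. What does each change of level do to the barrier? How high is the barrier at each level? What happens when the count starts from the two partners in contact?

Here the level is B3LYP-D3(BJ)/def2-SVP in the gas phase, energies are told in electronic energy and a barrier is measured from the separated molecules, save where something else is named. The shifts come first. In electronic energy in the gas phase, the change from B3LYP-D3(BJ)/def2-SVP to B3LYP/6-31G(d)//B3LYP-D3(BJ)/def2-SVP raises the barrier, counted from the separated molecules, by 9.1 kcal/mol. For the second single point, in electronic energy in the gas phase, the change from B3LYP-D3(BJ)/def2-SVP to M06-2X/6-311+G(d,p)//B3LYP-D3(BJ)/def2-SVP raises the barrier, counted from the separated molecules, by 2.5 kcal/mol.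

Now the barriers themselves, level by level. With the saddle point and the minima on both sides kept as optimised at B3LYP-D3(BJ)/def2-SVP, the barrier in electronic energy above the separated molecules in the gas phase comes to 1.2 kcal/mol at B3LYP-D3(BJ)/def2-SVP, 10.3 kcal/mol at B3LYP/6-31G(d) and 3.7 kcal/mol at M06-2X/6-311+G(d,p).

Next I look at the overall energy change from the two starting molecules to the ring. The optimisation level gives a reaction energy of -33.3 kcal/mol between the separate, relaxed molecules of the two sides, in electronic energy at B3LYP-D3(BJ)/def2-SVP in the gas phase. The first single point gives a reaction energy of -25.5 kcal/mol between the separate, relaxed molecules of the two sides, in electronic energy at B3LYP/6-31G(d)//B3LYP-D3(BJ)/def2-SVP in the gas phase. The second single point gives a reaction energy of -38.3 kcal/mol between the separate, relaxed molecules of the two sides, in electronic energy at M06-2X/6-311+G(d,p)//B3LYP-D3(BJ)/def2-SVP in the gas phase.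

One question remains, and it concerns the starting point. How high is the saddle point when the two partners already sit together? Back at the optimisation level, the separated molecules face a 1.2 kcal/mol barrier above the separated molecules, in electronic energy at B3LYP-D3(BJ)/def2-SVP in the gas phase. The partners in contact face an 11.2 kcal/mol barrier above the complex of the two partners, in electronic energy at B3LYP-D3(BJ)/def2-SVP in the gas phase. Counted from the complex of the two partners the barrier in electronic energy at B3LYP-D3(BJ)/def2-SVP in the gas phase is 10.0 kcal/mol higher than counted from the separated molecules. One caution: in a basis of this size each partner borrows the other's basis functions once the two are close, which lowers the complex and the transition state by a few kcal/mol against the separated molecules (basis-set superposition).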